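`COC(=O)[N-:3]/[N+:9](C)=[N:1]/C.N#CC[C:4]#[CH:2]>>COC(=O)[N:3]1[N:9](C)[N:1](C)[C:4](CC#N)=[CH:2]1`

`COC(=O)[N-:3]/[N+:9](C)=[N:1]/C.FC(F)(F)[C:4]#[CH:2]>>COC(=O)[N:3]1[N:9](C)[N:1](C)[C:4](C(F)(F)F)=[CH:2]1`

The two reactions shown share their class: either one, taken from left to right as drawn, is a 1,3-dipolar cycloaddition of an azimine to an alkyne.

The single change between the two structures is the group on C4: a cyanomethyl group in the cyanomethyl member, a trifluoromethyl group in the trifluoromethyl member. The first is a methylene carbon bonded to C4 and carrying a cyano group; the second is a carbon bonded to C4 and carrying three fluorine atoms. The left-hand side of each reaction holds two separate molecules. One is the same azimine in both members, a chain of three nitrogen atoms: N3 carries a methoxycarbonyl group and a formal negative charge, N9 a methyl group and a formal positive charge, and N1 a methyl group, with N1-N9 drawn as a double bond. The other is a terminal alkyne, in which C2 bears hydrogen and C4 bears the varied group, and C4-C2 is a triple bond. The right-hand side of each reaction is one neutral molecule with a five-membered ring of N1, N9, N3, C2 and C4. Two bonds form, N1-C4 and N3-C2, and each joins the two molecules of the left-hand side. No bond breaks: N1-N9 drops to a single bond, C4-C2 is drawn as a double bond on the right-hand side, and the formal charges are gone. The varied group sits on C4, an atom whose bonds change: on an alkyne carbon on the left-hand side, and on the ring carbon bonded to N1 and C2 on the right-hand side.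

Reactants and products keep their gas-phase structures, and the solvent model is applied to these in a single-point calculation; which member has the lower, that is the more negative, reaction energy is said only for differences above 1.0 kcal/mol; both reaction energies are defined alike: the difference between the separate, relaxed molecules of the two sides, with the left-hand side subtracted; what is compared throughout is the electronic reaction energy at B3LYP-D3(BJ)/def2-SVP. In the gas phase the reaction energy of the cyanomethyl member is -68.2 kcal/mol and that of the trifluoromethyl member -71.1 kcal/mol; the trifluoromethyl member's reaction energy is the lower of the two, by 2.9 kcal/mol. The reaction energies in a conductor-like polarizable continuum model of toluene are -64.0 kcal/mol (the cyanomethyl member) and -66.6 kcal/mol (the trifluoromethyl member); the trifluoromethyl member's reaction energy is the lower of the two, by 2.6 kcal/mol. The difference, the trifluoromethyl member's reaction energy less the cyanomethyl member's, is itself a reaction energy: that of a formal exchange, the trifluoromethyl member's reaction run forwards and the cyanomethyl member's run backwards. As the medium changes, the cyanomethyl member's reaction energy shifts by +4.2 kcal/mol, the trifluoromethyl member's by +4.5 kcal/mol; the difference between the two changes by 0.3 kcal/mol, from -2.9 kcal/mol to -2.6 kcal/mol. The count for this class covers 570 pairs built from 377 reactions: the median shift of a reaction energy is 3.7 kcal/mol in size, the median change of a difference 0.8 kcal/mol; eight in ten differences change by 1.7 kcal/mol or less; for the 447 pairs that can be ranked in the gas phase, the ranking in the conductor-like model of toluene is the same in 423, reversed in none and too close to call in 24; this pair is part of that count. Looking ahead to the next pair of this class, take the difference in the conductor-like model of toluene to be its value in the gas phase: within 1.7 kcal/mol of that value eight times out of ten; in 423 of the 447 ranked pairs the lower member stays the same; one reaction energy alone shifts by 3.7 kcal/mol in the median, at least double the 0.8 kcal/mol of a difference; the counts compare one setting with the other and give no verdict on the continuum model. This pair: a change of 0.3 kcal/mol in the difference, within the 1.7 kcal/mol that covers eight pairs in ten; in the gas phase as in the conductor-like model of toluene, the lower reaction energy belongs to the trifluoromethyl member.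

How often such an estimate holds was counted on some computed cases of the class; for further cases it may hold less often.

With the geometries unchanged, a better level, ωB97M-V/def2-TZVP, gives gas-phase reaction energies of -66.4 kcal/mol for the cyanomethyl member and -68.9 kcal/mol for the trifluoromethyl member.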